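Which bonds have to be made and broken in `[N-:7]=[N+:6]=[O:9].CC(C)(C)[CH:5]=[C:8](C)C>>CC(C)(C)[C@H:5]1[O:9][N:6]=[N:7][C:8]1(C)C`?

The step drawn here, read from left to right, is a 1,3-dipolar cycloaddition of nitrous oxide to an alkene.

Which atoms join? O9-C5 forms and N7-C8 forms: these are the two new bonds on the product side, each linking an end of the nitrous oxide chain to one carbon of the alkene.

What enters on the left? Nitrous oxide is a chain of three atoms, N7, N6 and O9, drawn with two double bonds, a negative formal charge on N7 and a positive one on N6. The alkene has its double bond between C5 and C8.

What sits at those two carbons? C5, which takes O9, carries a tert-butyl group and one hydrogen; C8, which takes N7, carries two methyl groups.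

What is gone on the product side? O9-N6 drops to a single bond and C5-C8 drops to a single bond; the formal charges of N7 and N6 are absent from the drawing.

What comes out? One neutral molecule with a five-membered ring. The ring runs C5, O9, N6, N7, C8 and back to C5, and C5 is drawn with a defined configuration.

Both reaction energies are differences between the separate, relaxed molecules of the two sides, product side less reactant side; throughout this class two molecules become one; energies, geometries and harmonic frequencies alike come from B3LYP-D3(BJ)/def2-SVP, gas phase. For this step the calculation gives a reaction energy of -9.9 kcal/mol in electronic energy and of -6.5 kcal/mol with zero-point energy: its correction is +3.4 kcal/mol. Zero-point energy is what vibrations hold even at absolute zero; where two molecules join, part of their translation and rotation turns into new vibrations, which add to the product side's zero-point energy. Over 22,029 computed steps of every class in which two molecules become one (up to 28 non-hydrogen atoms), around a median of +4.5 kcal/mol, four in five of the corrections lie from +3.4 kcal/mol to +5.6 kcal/mol; for a step whose class is not counted, that gives: electronic reaction energy plus 4.5 kcal/mol, margin 1.1 kcal/mol. That count is mostly of cycloadditions, though, and a whole class of any kind can lie outside its margin. Among 152 counted steps of this class the median correction is +3.0 kcal/mol; +2.5 kcal/mol to +3.4 kcal/mol holds four in five; this step lies at the upper end of that range. The reaction energy with zero-point energy of a further step of this class is estimated by its electronic reaction energy plus 3.0 kcal/mol, the margin being 0.5 kcal/mol, that range's farthest reach from its median; neither margin says how accurate a reaction energy is at this level: each measures the spread of the correction. On this step the coarser rule gives -5.4 kcal/mol against -6.5 kcal/mol computed: 1.1 kcal/mol apart, inside the coarser rule's margin of 1.1 kcal/mol. Worked with the class's median, -9.9 kcal/mol plus 3.0 kcal/mol comes to -6.9 kcal/mol, 0.4 kcal/mol from the computed -6.5 kcal/mol, inside the class's margin of 0.5 kcal/mol; here the class's rule comes nearer.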